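Notes on this ring closure, structures first: `Clc1ccc([C:5]#[N+:2][S-:7])cc1.CS[CH:6]=[CH2:8]>>CS[C@@H:6]1[S:7][N:2]=[C:5](c2ccc(Cl)cc2)[CH2:8]1`.

The left partner is a chain of three atoms, C5, N2 and S7, with C5 triple-bonded to N2. N2 carries the formal plus and S7, the end of the chain, carries the formal minus. C5 bears a benzene ring with a chlorine para to C5.

The right partner is an alkene. C6 bears a methylthio group and one hydrogen, and C8 is the methylene end, with two hydrogens and no substituent. Keep the two sulfurs apart: S7 is the end of the chain, while the sulfur of the methylthio group has no label and stays on C6 on both sides of the arrow.

Now the product as drawn. It holds a five-membered ring: one sulfur, one nitrogen, three carbons. Going round by labels, the ring reads C6, S7, N2, C5, C8 and back to C6. Each end of the chain has picked up one alkene carbon: S7 is bonded to C6, the carbon with the methylthio group, and C5 is bonded to the methylene end C8.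

Two bonds must form, C5-C8 and S7-C6, and no bond breaks as drawn. C5-N2 is triple on the left of the arrow and double on the right, and C8-C6 drops to a single bond. N2 and S7 stay joined, and the formal charges are gone in the product. The chlorinated aryl ring stays on C5. C6 has become a stereocentre, and the drawn product shows one configuration of it.

What is left to ask is how high the barrier to this ring is.

Energies are electronic, at B3LYP-D3(BJ)/def2-SVP; the barrier is counted from the complex of the two partners; each number in a solvent rests on single points at the gas-phase geometries and is set against the gas phase; 0.5 kcal/mol or less counts as about the same.

For this ring closure the calculation gives a barrier of 11.7 kcal/mol in the gas phase.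

In the conductor-like model acetonitrile lowers the barrier by 0.2 kcal/mol and toluene lowers it by 0.1 kcal/mol: both count as about the same as in the gas phase.

In SMD acetonitrile lowers the barrier by 0.5 kcal/mol and toluene lowers it by 0.2 kcal/mol: both count as about the same as in the gas phase.

The conductor-like model and SMD lie within 0.5 kcal/mol of each other in the barrier, for each solvent.

The charges are IAO charges.

The labelled atoms are, as drawn, C5, the carbon bearing the aryl ring, N2 and S7 of the chain, and the alkene carbons C6 and C8; at them C5-C8 and S7-C6 form, C5-N2 is triple on the left and double on the right, and C8-C6 drops to a single bond.

The labelled atoms bear about as much charge, whatever its sign, at the transition state as at the reactant end of the path.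

Of every 100 steps computed alike whose labelled atoms bear about as much charge, signs aside, at the transition state, acetonitrile in the conductor-like model lowers the barrier in 48, leaves it about the same in 35 and raises it in 17: this step is one of the 35 with about the same barrier; in SMD acetonitrile leaves this step's barrier about the same.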